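`C[C:9](=O)[O:7]/[C:8](C)=[C:5](/F)[C:3](C(F)(F)F)=[O:4]`

Take the drawing in front of you and read it group by group. An acetyl group sits on O7: its carbonyl carbon is C9, which carries a methyl group and a double-bonded oxygen of its own. O7 is attached to C8, and C8 also bears a methyl group. C8 is double-bonded to C5, and C5 carries a single fluorine. Next along the chain comes C3, which bears a trifluoromethyl group and is double-bonded to O4. So you have two oxygens, O7 and O4, at the two ends of a three-carbon chain, and the acetyl group sits on one of them. Here is the step as drawn: `C[C:9](=O)[O:7]/[C:8](C)=[C:5](/F)[C:3](C(F)(F)F)=[O:4]>>C[C:9](=O)[O:4]/[C:3](C(F)(F)F)=[C:5](/F)[C:8](C)=[O:7]`.

The step drawn here, read from left to right, is a 1,5-shift of an acyl group between the two oxygens of an enol ester of a 1,3-dicarbonyl compound.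

What has to change? Compare the two sides. The O4-C9 bond forms and the O7-C9 bond breaks. Along the chain, C3-C5 rises to a double bond and C5-C8 drops to a single bond. At the two ends, C8-O7 rises to a double bond and O4-C3 drops to a single bond. Count them up: one bond forms, one breaks, and four change their order. The fluorine stays on C5, the methyl group stays on C8, and the trifluoromethyl group stays on C3.

What can you reason out from the drawing alone? Let me tell you how a forecaster went about it. The forecaster pictured a ring through C9, O7, C8, C5, C3 and O4 at the transition state. It reasoned that the electrophilic carbon C9 would draw in a lone pair of O4. It expected the O4-C9 bond to start forming first and the O7-C9 bond to lengthen only as that contact developed. How many stages, then? The forecaster concluded that both bonds would change in a single concerted event with no intermediate. And where should the saddle point sit? The forecaster thought the trifluoromethyl group would lower the donor ability of O4 somewhat. It argued that the same group would make the ketone at C3 eager to lose its carbonyl character and that the resulting pull toward the product would bring the saddle point to a central geometry. How high would the barrier be? The forecaster guessed a height from what cyclic acyl shifts of this kind should need.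

Keep those ideas in mind and turn to the calculation. Two conventions come with it. Unless something else is named, an energy here is an electronic energy at B3LYP-D3(BJ)/def2-SVP in the gas phase, and a barrier is counted from the minimum at the reactant end of the path. Bond orders are Wiberg bond orders in the IAO basis.

Now walk the path from the reactant end. What is there to look at? The two distances and the two bond orders at C9 tell you where the acetyl group stands. Here is C9 with its two oxygens: at 24% of the stretch of the path in which the bonds change the electronic energy at B3LYP-D3(BJ)/def2-SVP in the gas phase is 7.5 kcal/mol above the minimum at the reactant end of the path, with O4-C9 at 2.18 Å (bond order 0.09), O7-C9 at 1.46 Å (0.83).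

Where does the transition state lie? The transition state lies at 51% of the stretch of the path in which the bonds change. How high is it? The climb to the saddle point comes out as a 15.7 kcal/mol barrier in electronic energy above the minimum at the reactant end of the path at B3LYP-D3(BJ)/def2-SVP in the gas phase. Beside it stands an 18.3 kcal/mol barrier in electronic energy above the minimum at the reactant end of the path at ωB97M-V/def2-TZVP//B3LYP-D3(BJ)/def2-SVP in the gas phase. The blind forecast of 27.0 kcal/mol for the barrier in electronic energy above the minimum at the reactant end of the path at B3LYP-D3(BJ)/def2-SVP in the gas phase lies 11.3 kcal/mol over the calculated value. On where the saddle point sits, the blind forecast that the transition state would be central holds: judged by how far the bond changes have come, the transition state is central.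

Do the two bonds at C9 change together or one after the other? Take each bond in turn. O4-C9 reaches half of its change at 55% of the stretch of the path in which the bonds change, and O7-C9 reaches half of its change at 47% of that stretch. Turning to the sequence: the blind forecast that O4-C9 would change before O7-C9 along the path has the numbers leaning against it: they put O7-C9 ahead, though not by enough on every measure for a firm call. For the profile as a whole, the forecast that the path would run in one stage holds: the path runs in one stage.

Now go on along the path and look at the same carbon again: at 75% of the stretch of the path in which the bonds change the electronic energy at B3LYP-D3(BJ)/def2-SVP in the gas phase is 8.6 kcal/mol above the minimum at the reactant end of the path, with O4-C9 at 1.50 Å (bond order 0.78), O7-C9 at 2.15 Å (0.12). The point at 75% of that stretch is not the path's end: its energy stands 8.4 kcal/mol above the minimum at the product end of the path. The calculation finds a reaction energy in electronic energy between the minima at the two ends of the path at B3LYP-D3(BJ)/def2-SVP in the gas phase that comes to 0.2 kcal/mol.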